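`c1ccc(O[C@@H:6]([CH2:8][CH:7]=[CH2:4])[CH:1]=[CH2:5])cc1>>c1ccc(O/[CH:6]=[CH:1]\[CH2:5][CH2:4][CH:7]=[CH2:8])cc1`

`C1CC([C@@H:6]([CH2:8][CH:7]=[CH2:4])[CH:1]=[CH2:5])C1>>C1CC(/[CH:6]=[CH:1]\[CH2:5][CH2:4][CH:7]=[CH2:8])C1`

Taken from left to right as drawn, the one reaction is a Cope rearrangement and so is the other.

The single change between the two reactions is the group on C6: the phenoxy member carries a phenoxy group there, joined to C6 through its oxygen atom, and the cyclobutyl member carries a cyclobutyl group, joined to C6 through a carbon of its four-membered ring. On the left-hand side of each reaction stands an open-chain diene in which C6 bears that group, one hydrogen, a vinyl unit made of C1 and C5, and an allyl unit made of C8, C7 and C4. On the right-hand side stands an open-chain diene whose chain runs from C6 through C1, C5, C4 and C7 to C8. In both members, C4-C5 forms and C8-C6 is lost. C7-C8 rises to a double bond, as does C6-C1, and C4-C7 and C1-C5 each drop to a single bond. On the left-hand side, the group sits on C6, a stereocentre and one end of the lost bond C8-C6. On the right-hand side, the group sits on the same atom, now one end of the double bond C6-C1, with C5 drawn on the group's side of that double bond. The new bond C4-C5 lies further off.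

Which member has the lower, that is the more negative, reaction energy is said only for differences above 1.0 kcal/mol; reactants and products keep the structures optimised at B3LYP-D3(BJ)/def2-SVP, at whichever level their energy is computed; the four reaction energies are electronic energies, computed for the gas phase; a reaction energy is, for both members, the difference between the reactant and the product, each at its lowest located minimum, left-hand side subtracted from right-hand side.

The phenoxy member's reaction energy at M06-2X/def2-TZVP amounts to -2.6 kcal/mol, the cyclobutyl member's to -0.7 kcal/mol; the two differ by 1.9 kcal/mol, with the phenoxy member the lower.

At ωB97M-V/def2-TZVP, -2.2 kcal/mol is computed as the reaction energy of the phenoxy member, -0.3 kcal/mol as that of the cyclobutyl member; the difference comes to 1.9 kcal/mol, and the lower value belongs to the phenoxy member.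

Run the cyclobutyl member's reaction forwards and the phenoxy member's backwards, on paper: the energy of that exchange is the cyclobutyl member's reaction energy less the phenoxy member's.

Putting ωB97M-V/def2-TZVP in place of M06-2X/def2-TZVP shifts the phenoxy member's reaction energy by +0.4 kcal/mol and the cyclobutyl member's by +0.4 kcal/mol; the difference is +1.9 kcal/mol both times: unchanged to the tenth.

For this class the count runs over 247 pairs, which draw on 191 reactions: by size, reaction energies shift by 0.4 kcal/mol in the median and differences change by 0.4 kcal/mol; eight in ten differences change by no more than 0.7 kcal/mol; 178 pairs can be ranked at M06-2X/def2-TZVP, and at ωB97M-V/def2-TZVP the ranking is unchanged in 159, reversed in none and lost, as too close, in 19; this pair is part of that count.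

If the pair is a new one of this class, no correction is applied: the difference at M06-2X/def2-TZVP is taken over at ωB97M-V/def2-TZVP, and eight times out of ten that misses by 0.7 kcal/mol or less; in 159 of the 178 ranked pairs the lower member stays the same; single reaction energies are shifted no more than differences in this class: 0.4 kcal/mol against 0.4 kcal/mol in the median; what is measured is the change of level, not the error of either level.

In this pair the difference is the same to the tenth at both settings, within the rule's 0.7 kcal/mol; the ranking is the same both times: the phenoxy member lies lower at M06-2X/def2-TZVP and at ωB97M-V/def2-TZVP.

How often such an estimate holds was counted on some computed cases of the class; for further cases it may hold less often.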